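`C[Se@@:2](=[O:5])[C:6](C)(CCc1ccco1)[CH3:7]`

Selenium, Se2, carries a methyl group and the oxygen O5, drawn with a double bond, and its second bond to carbon runs to C6. As drawn, Se2 is a stereocentre. Besides selenium, C6 holds a methyl group, the methyl carbon C7 and a two-carbon chain that ends on a furan, a five-membered ring with one oxygen. The reaction as drawn is `C[Se@@:2](=[O:5])[C:6](C)(CCc1ccco1)[CH3:7]>>C[Se:2][OH:5].C[C:6](CCc1ccco1)=[CH2:7]`. As drawn, from left to right, this step is a selenoxide syn elimination. H7 is one of the three hydrogens on C7, and O5 is the atom that takes it: H7-C7 breaks and H7-O5 forms. C6-Se2 breaks in the same step. Selenium leaves with its methyl group and O5, which now bears the former H7. Se2-O5 drops to a single bond and C7-C6 rises to a double bond, with C7 now a methylene end and C6 bearing carbon substituents alone. Electronic energies in the gas phase, barriers from the reactant at its lowest located minimum; both levels on geometries from B3LYP-D3(BJ)/def2-SVP. From B3LYP/def2-SVP to B3LYP-D3(BJ)/def2-SVP this step's barrier goes from 16.8 kcal/mol to 17.5 kcal/mol: by +0.7 kcal/mol. The median move among 151 steps of its class computed alike is +0.8 kcal/mol; the middle eight tenths reach from +0.1 kcal/mol to +1.9 kcal/mol: this step lies inside that span. The allowance is larger than the size of the class's median move, +0.8 kcal/mol, and carries more weight; for a next step of this class computed alike, add the class's median to its barrier at B3LYP/def2-SVP and allow 1.1 kcal/mol either way for the barrier at B3LYP-D3(BJ)/def2-SVP: in eight of ten cases or more a counted step stayed within the allowance. Taken as it is, this step's barrier at B3LYP/def2-SVP misses the one at B3LYP-D3(BJ)/def2-SVP by 0.7 kcal/mol; the median puts the sum at 17.6 kcal/mol, a distance of 0.1 kcal/mol: within the allowance. This step belongs to the 151 steps counted. On the same geometries the more reliable ωB97M-V/def2-TZVP gives this step a barrier of 25.9 kcal/mol.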